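I start from the ring in which the bonds change, and I need the drawing for it: `FC(F)(F)[C:4]#[N+:9][O-:7].FC(F)(F)Oc1cccc([CH:8]=[O:1])c1>>FC(F)(F)Oc1cccc([C@H:8]2[O:7][N:9]=[C:4](C(F)(F)F)[O:1]2)c1`. At the saddle point the reacting atoms form a ring of five atoms: C4, N9, O7, C8 and O1. I read the left side. C4 carries the trifluoromethyl group and is drawn triple to N9. N9 is bonded to O7. C8 is the aldehyde carbon on the aryl ring, and O1 is its double-bonded oxygen. Now the right side. Two bonds form, C4-O1 and O7-C8. O1-C8 drops to a single bond. C4-N9 is drawn double here. As drawn, from left to right, this step is a 1,3-dipolar cycloaddition of a nitrile oxide to a carbonyl group.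

The saddle point and the minima on both sides were optimised at B3LYP-D3(BJ)/def2-SVP. Every other level is a single point on those structures. How high is the barrier at each level? What does each level give for the reaction energy? And how far does each barrier lie from the value at the geometry's own level?

Energies are given in electronic energy at B3LYP-D3(BJ)/def2-SVP in the gas phase, unless something else is named, and a barrier is counted from the complex of the two partners. I begin with the level of the optimisation, which gives a barrier in electronic energy above the complex of the two partners at B3LYP-D3(BJ)/def2-SVP in the gas phase that comes to 18.9 kcal/mol. Then come the single points, and I take them by name. The first gives a barrier in electronic energy above the complex of the two partners at M06-2X/6-31G(d)//B3LYP-D3(BJ)/def2-SVP in the gas phase that comes to 20.9 kcal/mol. I keep that name and change the basis set, and I write down a barrier in electronic energy above the complex of the two partners at M06-2X/def2-TZVP//B3LYP-D3(BJ)/def2-SVP in the gas phase that comes to 22.2 kcal/mol. Now I change the name, and this saddle point has a barrier in electronic energy above the complex of the two partners at ωB97X-D/def2-SVP//B3LYP-D3(BJ)/def2-SVP in the gas phase that comes to 21.3 kcal/mol. The last single point gives a barrier in electronic energy above the complex of the two partners at ωB97X-D/6-311+G(d,p)//B3LYP-D3(BJ)/def2-SVP in the gas phase that comes to 20.9 kcal/mol.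

Now the reaction energies, in the same order. I begin with a reaction energy of -21.2 kcal/mol in electronic energy between the minima at the two ends of the path at B3LYP-D3(BJ)/def2-SVP in the gas phase. Next comes a reaction energy of -34.7 kcal/mol in electronic energy between the minima at the two ends of the path at M06-2X/6-31G(d)//B3LYP-D3(BJ)/def2-SVP in the gas phase. The following entry is a reaction energy of -31.8 kcal/mol in electronic energy between the minima at the two ends of the path at M06-2X/def2-TZVP//B3LYP-D3(BJ)/def2-SVP in the gas phase. I go on to a reaction energy of -28.5 kcal/mol in electronic energy between the minima at the two ends of the path at ωB97X-D/def2-SVP//B3LYP-D3(BJ)/def2-SVP in the gas phase. I close this list with a reaction energy of -27.6 kcal/mol in electronic energy between the minima at the two ends of the path at ωB97X-D/6-311+G(d,p)//B3LYP-D3(BJ)/def2-SVP in the gas phase.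

That leaves the shifts, and I keep my order. Going from B3LYP-D3(BJ)/def2-SVP to M06-2X/6-31G(d)//B3LYP-D3(BJ)/def2-SVP, in electronic energy in the gas phase, raises the barrier, counted from the complex of the two partners, by 2.0 kcal/mol. I take the next one. Going from B3LYP-D3(BJ)/def2-SVP to M06-2X/def2-TZVP//B3LYP-D3(BJ)/def2-SVP, in electronic energy in the gas phase, raises the barrier, counted from the complex of the two partners, by 3.3 kcal/mol. Now I turn to the other name. Going from B3LYP-D3(BJ)/def2-SVP to ωB97X-D/def2-SVP//B3LYP-D3(BJ)/def2-SVP, in electronic energy in the gas phase, raises the barrier, counted from the complex of the two partners, by 2.4 kcal/mol. One remains. Going from B3LYP-D3(BJ)/def2-SVP to ωB97X-D/6-311+G(d,p)//B3LYP-D3(BJ)/def2-SVP, in electronic energy in the gas phase, raises the barrier, counted from the complex of the two partners, by 2.0 kcal/mol.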